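`C[C:2](=[O:1])[C@@H:8](C)[C:7]#N`

Which bonds have to be made and broken among O1, C2, C7 and C8? Read them off the reaction as drawn: `C[C:2](=[O:1])[C@@H:8](C)[C:7]#N>>C/[C:2]([O:1][C:7]#N)=[CH:8]\C`. What is called its class here: steps of two public data sets, computed anew, whose bonds form, break and change in order between the same elements and in the same pattern as this one's.

What is the reactant? It is an open-chain ketone that also carries a cyano group. The carbonyl carbon C2 holds O1 by a double bond, and it bears a methyl group and C8. C8 is a stereocentre as drawn: it bears one hydrogen, a second methyl group, C2 and the cyano group. The carbon of that cyano group is C7, joined to its nitrogen by a triple bond.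

Which bond is lost? C8-C7 breaks, and the cyano group leaves C8 in one piece. Where does it go? To the oxygen: C7-O1 forms. Two further bonds change their order. C2-O1 drops to a single bond, and C8-C2 rises to a double bond.

What stays as it was? The triple bond from C7 to nitrogen stands on both sides of the arrow. So do the methyl group on C2 and the methyl group and hydrogen on C8.

The product, `C/[CH:8]=[C:2](\C)[O:1][C:7]#N`, is a cyanate of an enol. New in it is O1 standing between the alkene carbon C2 and the cyano carbon C7, and C8, no stereocentre now, is an alkene carbon.

What shape does the transition state take? The reacting atoms form a ring of four atoms at the saddle point, namely O1, C2, C8 and C7.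

Barriers from the minimum at the reactant end of the path, in electronic energy, in the gas phase, on geometries optimised at B3LYP-D3(BJ)/def2-SVP. -0.9 kcal/mol: by so much this step's barrier moves from M06-2X/def2-TZVP, 84.0 kcal/mol, to ωB97M-V/def2-TZVP, 83.1 kcal/mol. Among the 241 steps of its class computed alike the median move is -0.4 kcal/mol; between -1.3 kcal/mol and +0.7 kcal/mol lie eight of ten: this step lies inside that span. Between M06-2X/def2-TZVP and ωB97M-V/def2-TZVP the class's median move is small, -0.4 kcal/mol: on a next step of this class computed alike it is the allowance that counts: 1.1 kcal/mol around the barrier at M06-2X/def2-TZVP with the median added, as in eight of ten or more of these steps. For this step the sum is 83.6 kcal/mol and the barrier at ωB97M-V/def2-TZVP 83.1 kcal/mol: 0.5 kcal/mol apart, within the allowance; taken as it is, the barrier at M06-2X/def2-TZVP misses that at ωB97M-V/def2-TZVP by 0.9 kcal/mol; this step is itself among the 241 steps counted.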